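`N[C:4](=[O:8])[O:5][O:3][CH3:9]`

The bonds of this step change within a ring of five atoms at the saddle point: C9, O3, O5, C4 and O8. In the reactant `N[C:4](=[O:8])[O:5][O:3][CH3:9]` the methyl carbon C9 is attached to the peroxide oxygen O3, which is joined through O5 to the carbonyl carbon C4; C4 also bears an amino group and the carbonyl oxygen O8. In the product `N/[C:4](=[O+:8]/[CH3:9])[O:5][O-:3]` the methyl group stands on O8. The rearrangement therefore needs two events: C9-O3 breaks and C9-O8 forms. As drawn, O8 then carries a formal positive charge and O3 a formal negative one, so a neutral molecule is turned into a species with separated formal charges. The drawn C4-O8 and C4-O5 bonds keep their notation on both sides of the arrow.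

The saddle point and the two minima that it connects were optimised at B3LYP-D3(BJ)/def2-SVP in the gas phase; the remaining levels are single points on those geometries. Two questions are open. How high is the barrier to moving a methyl group across this ring? And by how much does that number move when the level is changed while the geometries are kept?

As to convention, barriers are counted from the minimum at the reactant end of the path; unless something else is named they are given in electronic energy, in the gas phase, at B3LYP-D3(BJ)/def2-SVP. For the methyl shift the calculation gives a barrier of 69.2 kcal/mol in electronic energy above the minimum at the reactant end of the path at B3LYP-D3(BJ)/def2-SVP in the gas phase. With the same functional and basis set but the dispersion term left out, the calculation gives a barrier of 69.8 kcal/mol in electronic energy above the minimum at the reactant end of the path at B3LYP/def2-SVP//B3LYP-D3(BJ)/def2-SVP in the gas phase. The other functional, with its own basis set, yields a barrier of 70.3 kcal/mol in electronic energy above the minimum at the reactant end of the path at ωB97M-V/def2-TZVP//B3LYP-D3(BJ)/def2-SVP in the gas phase.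

The reaction energies are treated in the same order of levels. At the geometry's own level the calculation gives a reaction energy of 45.8 kcal/mol in electronic energy between the minima at the two ends of the path at B3LYP-D3(BJ)/def2-SVP in the gas phase. The single points then give a reaction energy of 46.1 kcal/mol in electronic energy between the minima at the two ends of the path at B3LYP/def2-SVP//B3LYP-D3(BJ)/def2-SVP in the gas phase, and next a reaction energy of 43.7 kcal/mol in electronic energy between the minima at the two ends of the path at ωB97M-V/def2-TZVP//B3LYP-D3(BJ)/def2-SVP in the gas phase.

What remains is the displacement of the barrier against the geometry's own level, for this one saddle point only. On the dispersion correction, at B3LYP-D3(BJ)/def2-SVP, in electronic energy, the D3(BJ) dispersion term moves the barrier, counted from the minimum at the reactant end of the path, by 0.6 kcal/mol, which counts as about the same. For the change of functional and basis set, the calculation shows that going from B3LYP-D3(BJ)/def2-SVP to ωB97M-V/def2-TZVP//B3LYP-D3(BJ)/def2-SVP, in electronic energy in the gas phase, raises the barrier, counted from the minimum at the reactant end of the path, by 1.1 kcal/mol.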